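`C[C:1](=[O:9])[C:10](C(F)(F)F)=[C:2]=[O:6].[CH:7]#[CH:3]>>C[c:1]1[o:9][cH:7][cH:3][c:2](=[O:6])[c:10]1C(F)(F)F`

`CCC[C:10](=[C:2]=[O:6])[C:1](C)=[O:9].[CH:7]#[CH:3]>>CCC[c:10]1[c:2](=[O:6])[cH:3][cH:7][o:9][c:1]1C`

Taken from left to right as drawn, each of the two reactions is a [4+2] cycloaddition of an alpha-oxoketene with an alkyne to a 4H-pyran-4-one.

The single change between the two structures is the group on C10: a trifluoromethyl group in the trifluoromethyl member, a propyl group in the propyl member. The left-hand side of each reaction holds two molecules, the alkyne with its carbons C7 and C3, and the alpha-oxoketene. In the alpha-oxoketene, C10 is bonded to the ketene carbon C2, which bears O6, and to the carbonyl carbon C1, which bears O9 and a methyl group. The right-hand side holds one molecule with a six-membered ring. That ring runs from O9 through C7, C3, C2, C10 and C1 and back to O9. Two bonds are new on the right-hand side, O9-C7 and C2-C3, and no bond is lost outright. O9-C1 drops to a single bond, C10-C2 drops to a single bond, and C1-C10 rises to a double bond. C7-C3 is a triple bond on the left-hand side and a double bond on the right-hand side. On both sides the changed group sits directly on C10, an atom whose bonds change, and neither new bond ends at C10.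

A reaction energy is, for both members, the difference between the separate, relaxed molecules of the two sides, left-hand side subtracted from right-hand side; a difference of 1.0 kcal/mol or less is too close to call; above that, the lower reaction energy is the more negative or less positive one; the four reaction energies are electronic energies, computed for the gas phase; the structures of reactants and products were optimised once, at B3LYP-D3(BJ)/def2-SVP, and both levels use them.

For the reaction energy at M06-2X/def2-TZVP the calculation returns -57.3 kcal/mol for the trifluoromethyl member and -59.1 kcal/mol for the propyl member: a difference of 1.8 kcal/mol, and the propyl member lies lower.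

The trifluoromethyl member has a reaction energy of -56.4 kcal/mol at ωB97M-V/def2-TZVP, the propyl member one of -59.0 kcal/mol; the difference comes to 2.6 kcal/mol, and the lower value belongs to the propyl member.

Subtracting the trifluoromethyl member's reaction energy from the propyl member's gives the energy of a formal exchange: the propyl member's reaction forwards, the trifluoromethyl member's backwards.

Putting ωB97M-V/def2-TZVP in place of M06-2X/def2-TZVP shifts the trifluoromethyl member's reaction energy by +0.9 kcal/mol and the propyl member's by +0.1 kcal/mol; the difference was -1.8 kcal/mol and becomes -2.6 kcal/mol: a change of 0.8 kcal/mol.

In this class, where 335 pairs of 231 reactions are counted, signs aside, the median is 0.5 kcal/mol for a reaction energy's shift and 0.3 kcal/mol for a difference's change, and 0.6 kcal/mol bounds the change in eight pairs out of ten; 215 pairs can be ranked at M06-2X/def2-TZVP, and at ωB97M-V/def2-TZVP the ranking is unchanged in 203, reversed in none and lost, as too close, in 12; the pairs counted for the class include this pair.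

Looking ahead to the next pair of this class, carry the difference at M06-2X/def2-TZVP over unchanged; eight times out of ten the difference at ωB97M-V/def2-TZVP lies within 0.6 kcal/mol of that; the ranking is kept in 203 of 215 ranked pairs; single reaction energies are shifted more, but less than twice as much: 0.5 kcal/mol against 0.3 kcal/mol in the median; the 0.6 kcal/mol reflects how the differences scatter, not how accurate either level is.

In this pair the difference changes by 0.8 kcal/mol, outside the rule's 0.6 kcal/mol; the propyl member stays the lower member, at M06-2X/def2-TZVP and at ωB97M-V/def2-TZVP.

How often such an estimate holds was counted on some computed cases of the class; for further cases it may hold less often.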